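`COC(=O)C[C:5]#[N+:4][S-:8].c1cc([C:6]#[CH:7])co1>>COC(=O)C[c:5]1[n:4][s:8][c:6](-c2ccoc2)[cH:7]1`

`Fc1ccccc1[C:5]#[N+:4][S-:8].c1cc([C:6]#[CH:7])co1>>Fc1ccccc1-[c:5]1[n:4][s:8][c:6](-c2ccoc2)[cH:7]1`

As drawn, from left to right, either reaction is a 1,3-dipolar cycloaddition of a nitrile sulfide to an alkyne.

The single change between the two structures is the group on C5: the (methoxycarbonyl)methyl member carries a methylene carbon that bears a methyl ester, and the 2-fluorophenyl member carries a benzene ring with a fluorine atom on the ring carbon next to the one bonded to C5. This group sits directly on a reacting atom, one that gains a bond. In either member, one molecule is a nitrile sulfide, a chain of the three atoms C5, N4 and S8, with a triple bond C5-N4, a formal positive charge on N4 and a formal negative charge on S8. The partner is the same in both reactions: ethynylfuran, a furan ring bearing a terminal alkyne, in which C6 is the alkyne carbon bonded to the furan and C7 is the alkyne carbon that carries hydrogen. Two bonds form: C5-C7 joins the carbon end of the nitrile sulfide to the terminal alkyne carbon, and S8-C6 joins its sulfur end to the furan-bearing alkyne carbon. No bond is drawn as breaking. C5-N4 and C7-C6, triple bonds in the reactants, stand in the new ring of the product. Each product is an isothiazole, a five-membered ring with sulfur and nitrogen bonded to each other. Its atoms run C5, N4, S8, C6, C7 around the ring, with the changed group on C5, the furan ring on C6 and hydrogen on C7.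

The kind of energy and the medium stay the same throughout: electronic energy, in the gas phase; a gap is called only where it is larger than 1.0 kcal/mol; one set of geometries, from B3LYP-D3(BJ)/def2-SVP, serves both levels; both members' barriers are counted from the separated molecules.

At B3LYP/def2-SVP, the (methoxycarbonyl)methyl member has a barrier of 12.6 kcal/mol and the 2-fluorophenyl member one of 15.3 kcal/mol; the gap is 2.7 kcal/mol, and the lower barrier is the (methoxycarbonyl)methyl member's.

For the (methoxycarbonyl)methyl member the barrier at B3LYP-D3(BJ)/def2-SVP is 5.2 kcal/mol, for the 2-fluorophenyl member it is 7.7 kcal/mol: the two lie 2.5 kcal/mol apart, and the (methoxycarbonyl)methyl member has the lower barrier.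

The (methoxycarbonyl)methyl member's barrier moves by -7.4 kcal/mol from B3LYP/def2-SVP to B3LYP-D3(BJ)/def2-SVP, the 2-fluorophenyl member's by -7.6 kcal/mol; the gap between the two, counted as the 2-fluorophenyl member's barrier less the (methoxycarbonyl)methyl member's, changes from +2.7 kcal/mol to +2.5 kcal/mol, by 0.2 kcal/mol.

Over 343 counted pairs, made of 273 reactions of this class, 7.8 kcal/mol is the median size of a barrier's move and 0.3 kcal/mol that of a gap's; eight of ten gaps move by 0.9 kcal/mol or less; 128 of the pairs have a gap that is called at B3LYP/def2-SVP: at B3LYP-D3(BJ)/def2-SVP the order is kept in 87 of these, turned round in 10 and too close to call in 31; this pair is one of those counted.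

Turning to a further pair of the class, the gap at B3LYP-D3(BJ)/def2-SVP is usually found within 0.9 kcal/mol of the gap at B3LYP/def2-SVP; a single barrier is another matter: its median move, 7.8 kcal/mol, is at least twice the gap's, 0.3 kcal/mol; none of these numbers says how accurate either level is.

With 0.2 kcal/mol, the move of this pair's gap lies within the allowance of 0.9 kcal/mol; the pair's order holds: the (methoxycarbonyl)methyl member has the lower barrier at B3LYP/def2-SVP and at B3LYP-D3(BJ)/def2-SVP.

How often such an estimate holds was counted on some computed cases of the class; for further cases it may hold less often.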